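The forecaster could see the structures, the bonds that change, the level and the medium. It could see no number of the calculation. I start from the same place and hold off on numbers until the bonds are clear. The step as drawn is `C[Si:4](C)(C)[C:1](c1cccc(C(F)(F)F)c1)=[O:7]>>C[Si:4](C)(C)[O:7][C:1]c1cccc(C(F)(F)F)c1`. The step drawn here, read from left to right, is a 1,2-shift of silicon from carbon to oxygen in an acylsilane.

I read the left side. Si4 carries three methyl groups and is bonded to C1. C1 also carries the aryl ring. The ring has six carbon atoms and bears a trifluoromethyl group meta to the ring carbon that carries C1. C1 is double-bonded to O7. Now the right side. Si4 is bonded to O7. C1 has two neighbours left, O7 and the ring. So Si4-O7 forms and Si4-C1 breaks. C1-O7 drops to a single bond. Silicon changes partner: carbon on the left, oxygen on the right. That much is plain from the drawing, and I commit to it.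

Now the forecaster's reasoning. The forecaster pictured silicon bridging C1 and O7 at the saddle point. It thought silicon would be comfortable in that bridge. The forecaster reasoned that the product would be a carbene at C1. It concluded that the step would be uphill. The forecaster inferred that the transition state would resemble the product and be late. Si4-C1 should be stretched well beyond a normal length by then. Si4-O7 should be mostly formed, a little longer than in the product. The forecaster guessed a value for each of those two distances. It guessed a barrier from the bridged shift and the carbene at its end.

Now the calculation. What follows is electronic energy at ωB97M-V/def2-TZVP on geometries from B3LYP-D3(BJ)/def2-SVP in the gas phase wherever nothing else is named, with each barrier counted from the reactant at its lowest located minimum. I take the ends of the step first: the calculation gives a reaction energy of 21.9 kcal/mol in electronic energy between the separate, relaxed molecules of the two sides at ωB97M-V/def2-TZVP//B3LYP-D3(BJ)/def2-SVP in the gas phase. How high is the climb? For the climb I have a barrier in electronic energy above the reactant at its lowest located minimum at ωB97M-V/def2-TZVP//B3LYP-D3(BJ)/def2-SVP in the gas phase that comes to 29.4 kcal/mol. The blind forecast of 32.0 kcal/mol for the barrier in electronic energy above the reactant at its lowest located minimum at ωB97M-V/def2-TZVP//B3LYP-D3(BJ)/def2-SVP in the gas phase came out 2.6 kcal/mol too high.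

Next, the geometry, one bond at a time. I begin with the bond that breaks. The optimised structures have an Si4-C1 distance of 1.95 Å at the reactant end of the path and an Si4-C1 distance of 2.04 Å at the transition state. The forecast of 2.30 Å for Si4-C1 came out 0.26 Å too long.

Then the bond that forms. Here the computed path has an Si4-O7 distance of 1.75 Å at the product end of the path and an Si4-O7 distance of 1.88 Å at the transition state. The forecast of 1.82 Å for Si4-O7 came out 0.06 Å too short, which counts as a hit.

Distances are settled. I move on to the electrons. Bond orders are Wiberg bond orders in the IAO basis and charges are IAO charges, at B3LYP-D3(BJ)/def2-SVP. I pair the charges atom by atom, each start beside its saddle-point value. Silicon comes to Si4 with a charge of 1.03 e at the reactant end of the path and Si4 with a charge of 1.23 e at the transition state. For the carbon I note C1 with a charge of 0.11 e at the reactant end of the path and C1 with a charge of 0.01 e at the transition state. The oxygen closes the set, with O7 with a charge of -0.39 e at the reactant end of the path and O7 with a charge of -0.46 e at the transition state.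

What do the bonds look like at the top of the climb? The structure carries a bond order of 0.40 for Si4-O7 and a bond order of 0.48 for Si4-C1, beside a bond order of 1.57 for C1-O7.

How far has each bond come? Si4-O7 stands at 58% of its change in bond order. Si4-C1 stands at 43% of its change in bond order. The two forming and breaking bonds have made 51% of their change in bond order on average. Alongside stands a synchronicity of 0.86 at the transition state. The blind forecast that the transition state would be late does not hold: the saddle point is central.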